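`C=C/[CH:4]=[N+:5](/C)[CH2-:6].CC(C)[C:3]#[CH:7]`

Student: When this alkyne adds across the carbon-nitrogen-carbon unit of its partner, which alkyne carbon ends up on which carbon of that unit?

Tutor: Start with the ring of five atoms in which the bonds change. Three of them, C4, N5 and C6, come from `C=C/[CH:4]=[N+:5](/C)[CH2-:6]`, and two, C3 and C7, come from `CC(C)[C:3]#[CH:7]`. Now look at what each atom carries. C4 bears a hydrogen and the vinyl group, N5 bears a methyl group, and C6 is a methylene carbon. In the alkyne, C3 carries the isopropyl group and C7 carries a hydrogen. So each partner brings one substituted carbon and one unsubstituted carbon, and the two molecules can meet in two orientations.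

One orientation joins the two substituted carbons, and this is the substituted carbon at substituted carbon path: `C=C/[CH:4]=[N+:5](/C)[CH2-:6].CC(C)[C:3]#[CH:7]>>C=C[C@H:4]1[N:5](C)[CH2:6][CH:7]=[C:3]1C(C)C`. Here C4-C3 forms and C6-C7 forms, to give `C=C[C@@H]1C(C(C)C)=CCN1C`. The other orientation, the substituted carbon at unsubstituted carbon path, joins each substituted carbon to the unsubstituted carbon of the partner: `C=C/[CH:4]=[N+:5](/C)[CH2-:6].CC(C)[C:3]#[CH:7]>>C=C[C@@H:4]1[N:5](C)[CH2:6][C:3](C(C)C)=[CH:7]1`. Here C4-C7 forms and C6-C3 forms, to give `C=C[C@H]1C=C(C(C)C)CN1C`.

Much of the drawing is shared. On either path C4-N5 drops to a single bond, and C3-C7, a triple bond in the alkyne, ends as a double bond in the ring. Each product is a five-membered ring holding N5, with the vinyl group on C4. The isopropyl group stands next to C4 in `C=C[C@@H:4]1[C:3](C(C)C)=[CH:7][CH2:6][N:5]1C` and next to C6 in `C=C[C@H]1C=C(C(C)C)CN1C`.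

One convention for what comes next: by bond order is meant the Wiberg bond order in the IAO basis, by charge the IAO charge, at B3LYP-D3(BJ)/def2-SVP. Three things are open. What do the two transition states look like? How high is each barrier? And what differs between the two saddle points?

Take the transition states in turn. The alkyne carbons are the atoms that trade partners between the two orientations. The calculation has a charge of -0.06 e on C3 at the transition state of the substituted carbon at substituted carbon path and a charge of -0.26 e on C7. Its rival carries a charge of -0.07 e on C3 at the transition state of the substituted carbon at unsubstituted carbon path and a charge of -0.27 e on C7. As for the two forming bonds of that rival, at the transition state of the substituted carbon at unsubstituted carbon path, C6-C3 and C4-C7 are about equally far along. Where the saddle points lie along their paths is a question of its own: the transition state is early in both paths.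

Now the heights. Energies are given in electronic energy at ωB97M-V/def2-TZVP//B3LYP-D3(BJ)/def2-SVP in the gas phase and a barrier is counted from the separated molecules, unless something else is named. Set side by side, going from the substituted carbon at unsubstituted carbon path to the substituted carbon at substituted carbon path lowers the barrier in electronic energy above the separated molecules at ωB97M-V/def2-TZVP//B3LYP-D3(BJ)/def2-SVP in the gas phase by 1.1 kcal/mol, from 2.4 kcal/mol to 1.3 kcal/mol. With that gap in hand, the substituted carbon at substituted carbon path is favoured over the substituted carbon at unsubstituted carbon path, of the paths computed.

What, then, differs between the two saddle points? Start with what they have in common: the two paths are about the same in the mean share of their change in bond order that the two forming bonds have made, the charge on C4 and the charge on C6, all at the transition state. Then comes the balance between the two forming bonds at each saddle point: the synchronicity at the transition state of the substituted carbon at substituted carbon path, 0.74, is smaller than that at the transition state of the substituted carbon at unsubstituted carbon path, 0.89.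

The products are the next thing to set beside each other. The reaction energy in electronic energy between the separate, relaxed molecules of the two sides at ωB97M-V/def2-TZVP//B3LYP-D3(BJ)/def2-SVP in the gas phase on the substituted carbon at unsubstituted carbon path, -81.7 kcal/mol, and that on the substituted carbon at substituted carbon path, -82.4 kcal/mol, are about the same. In the calculation, the barrier in electronic energy above the separated molecules at B3LYP-D3(BJ)/def2-SVP in the gas phase on the substituted carbon at unsubstituted carbon path, 0.5 kcal/mol, is higher than that on the substituted carbon at substituted carbon path, -1.5 kcal/mol.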